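In `C[Si](C)(C)[N:4]=[N+:6]=[N-:8].O=C[CH:3]=[CH2:5]>>C[Si](C)(C)[N:4]1[N:6]=[N:8][C@H:3](C=O)[CH2:5]1` the azide `C[Si](C)(C)[N:4]=[N+:6]=[N-:8]` carries a trimethylsilyl group on N4, while N8 is its unsubstituted end. In `[CH2:5]=[CH:3]C=O` the aldehyde group sits on C3, and C5 is the methylene end. Two bonds form, N4-C5 and N8-C3, and the reacting atoms form a ring of five atoms at the transition state, with the aldehyde's carbonyl group s-cis to the reacting C5-C3 double bond. C5-C3 drops to a single bond, as does N4-N6.

The forecaster reasoned that the aldehyde group would stay conjugated with the alkene and would help the azide attack. It reasoned, mistakenly, that joining N8 to the carbon bearing the aldehyde should be a mismatch (this orientation in fact pairs the azide's nucleophilic end, N4, with the electrophilic C5), and it argued that silicon could take up charge at N4 so that the supposed cost would stay small. The silyl group was expected to add some cost against the incoming alkene. For the reaction energy, the forecaster argued that two new nitrogen-carbon bonds should outweigh the alkene's pi bond and the azide's delocalisation, and that the weak nitrogen-nitrogen linkage would limit the release.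

For every energy below, the level is ωB97M-V/def2-TZVP//B3LYP-D3(BJ)/def2-SVP in the gas phase and the energies are given in electronic energy, unless something else is named; a barrier is counted from the separated molecules. In that convention the calculation gives a barrier of 17.4 kcal/mol in electronic energy above the separated molecules at ωB97M-V/def2-TZVP//B3LYP-D3(BJ)/def2-SVP in the gas phase. On the height of the saddle point, the blind forecast of 19.0 kcal/mol for the barrier in electronic energy above the separated molecules at ωB97M-V/def2-TZVP//B3LYP-D3(BJ)/def2-SVP in the gas phase came out 1.6 kcal/mol too high, which counts as a hit. The blind forecast of -25.0 kcal/mol for the reaction energy in electronic energy between the separate, relaxed molecules of the two sides at ωB97M-V/def2-TZVP//B3LYP-D3(BJ)/def2-SVP in the gas phase came out 3.8 kcal/mol too low.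

The same saddle point can be quoted in other kinds of energy. Zero-point energy is the vibrational energy that a molecule keeps even in its ground vibrational state. With it included one obtains a barrier of 18.9 kcal/mol in electronic energy with zero-point energy above the separated molecules at ωB97M-V/def2-TZVP//B3LYP-D3(BJ)/def2-SVP in the gas phase. The next kind is the enthalpy, with a barrier of 18.2 kcal/mol in enthalpy above the separated molecules at ωB97M-V/def2-TZVP//B3LYP-D3(BJ)/def2-SVP in the gas phase. The free energy then comes as a barrier of 32.3 kcal/mol in free energy (harmonic, 1 atm) above the separated molecules at ωB97M-V/def2-TZVP//B3LYP-D3(BJ)/def2-SVP in the gas phase. Treating the low modes differently leaves a barrier of 32.4 kcal/mol in free energy (low modes after Grimme, 1 atm) above the separated molecules at ωB97M-V/def2-TZVP//B3LYP-D3(BJ)/def2-SVP in the gas phase. Changing the standard state as well yields a barrier of 30.5 kcal/mol in free energy (low modes after Grimme, 1 M) above the separated molecules at ωB97M-V/def2-TZVP//B3LYP-D3(BJ)/def2-SVP in the gas phase.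

There remains the level of theory: on the geometries optimised at B3LYP-D3(BJ)/def2-SVP, the saddle point's and those of the minima on both sides, the barrier in electronic energy above the separated molecules in the gas phase comes to 11.3 kcal/mol at B3LYP-D3(BJ)/def2-SVP, 19.5 kcal/mol at M06-2X/def2-TZVP, 14.9 kcal/mol at PBE0-D3(BJ)/def2-TZVP and 17.4 kcal/mol at ωB97M-V/def2-TZVP. Against the geometry's own level, going from B3LYP-D3(BJ)/def2-SVP to M06-2X/def2-TZVP//B3LYP-D3(BJ)/def2-SVP, in electronic energy in the gas phase, raises the barrier, counted from the separated molecules, by 8.2 kcal/mol. Likewise, going from B3LYP-D3(BJ)/def2-SVP to PBE0-D3(BJ)/def2-TZVP//B3LYP-D3(BJ)/def2-SVP, in electronic energy in the gas phase, raises the barrier, counted from the separated molecules, by 3.6 kcal/mol.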